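A carbonyl carbon flanked by a silyl group on one side and a cyanomethyl group on the other is the reacting centre of `N#CC[C:3](=[O:2])[SiH3:1]>>N#CC[C:3][O:2][SiH3:1]`. As drawn, from left to right, this step is a 1,2-shift of silicon from carbon to oxygen in an acylsilane. The reactant, `N#CC[C:3](=[O:2])[SiH3:1]`, is an open chain with no ring and no formal charge. C3 has three neighbours: O2, held by a double bond; Si1, held by a single bond; and a methylene carbon. That methylene carbon carries two hydrogens and links C3 to the cyano group, whose carbon is triply bonded to nitrogen. O2 is terminal, with C3 as its sole neighbour. Si1 has four single bonds, one to C3 and three to hydrogen atoms. C3 is therefore bonded to both of the other reacting atoms, whereas Si1 and O2 share no bond in the reactant. Three bonds change in the step. Si1-O2 forms. Si1-C3 breaks. C3-O2 drops to a single bond. The three hydrogens on silicon stay in place, and the methylene carbon, its two hydrogens and the cyano group stand outside the list of changes, with none of their bonds touched. In the product, `N#CC[C:3][O:2][SiH3:1]`, the new link is the Si1-O2 bond. O2 now bears two single bonds, one to C3 and one to Si1, and C3 bears two bonds, one to O2 and one to the methylene carbon, with neither hydrogen nor silicon on it. The product also carries no formal charge and has no ring. Gas phase, electronic energies, barriers from the reactant at its lowest located minimum; the geometries come from B3LYP-D3(BJ)/def2-SVP. The barrier of this step: 37.5 kcal/mol at B3LYP/def2-SVP; 39.0 kcal/mol at B3LYP-D3(BJ)/def2-SVP; the move, +1.5 kcal/mol. In its class, 81 steps computed alike, the same change comes to +1.3 kcal/mol in the median and to between +0.6 kcal/mol and +2.1 kcal/mol in eight of ten: this step lies inside that span. A next step of this class computed alike: its barrier at B3LYP/def2-SVP plus the class's median, give or take 0.8 kcal/mol, is what to expect at B3LYP-D3(BJ)/def2-SVP: it held in eight of ten or more of these steps. For this step too the sum came within the allowance: 38.8 kcal/mol, 0.2 kcal/mol from its barrier at B3LYP-D3(BJ)/def2-SVP; with nothing added the two barriers lie 1.5 kcal/mol apart; this step is itself among the 81 steps counted.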